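Start with what sits on the reacting atoms. The chloro member is drawn as `Cl[C:3]1=[CH:1][CH:7]=[CH:6]C1.c1coc([CH:2]=[O:8])n1>>Cl[C@:3]12C[C@H:6]([CH:7]=[CH:1]1)[C@@H:2](c1ncco1)[O:8]2`, and the methyl member as `C[C:3]1=[CH:1][CH:7]=[CH:6]C1.c1coc([CH:2]=[O:8])n1>>C[C@@:3]12C[C@@H:6]([CH:7]=[CH:1]1)[C@H:2](c1ncco1)[O:8]2`. In both, the aldehyde `[O:8]=[CH:2]c1ncco1` meets a five-membered ring diene, here `Cl[C:3]1=[CH:1][CH:7]=[CH:6]C1` for the chloro case. The ends of that diene are C3 and C6. C6 carries a hydrogen, and C3 carries the one group that varies, a chlorine atom or a methyl group. The change therefore sits directly on an atom that gains a bond. Two bonds form: C6-C2 and C3-O8. C2-O8 drops to a single bond, C1-C3 and C6-C7 drop to single bonds, and C7-C1 rises to a double bond.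

The forecaster reasoned that the carbon-carbon bond would form ahead of the carbon-oxygen bond and leave a positive charge developing on C3. A methyl group should stabilise that charge and make the diene a better donor toward the carbonyl. The forecaster judged that the inductive pull of chlorine would outweigh its lone pairs and help that carbon less. The forecaster expected the methyl member to have the lower barrier and gave a figure for the gap.

What follows is electronic energy at ωB97M-V/def2-TZVP on geometries from B3LYP-D3(BJ)/def2-SVP in the gas phase, with each barrier counted from the separated molecules, wherever nothing else is named. On the order of the two members, the blind forecast that the methyl member would have the lower barrier holds: the barrier in electronic energy above the separated molecules at ωB97M-V/def2-TZVP//B3LYP-D3(BJ)/def2-SVP in the gas phase for the methyl member, 14.6 kcal/mol, is lower than that for the chloro member, 17.9 kcal/mol. As for the size of the gap, the blind forecast of 1.5 kcal/mol for the gap by which the methyl member would lie below the other, both barriers taken in electronic energy above the separated molecules at ωB97M-V/def2-TZVP//B3LYP-D3(BJ)/def2-SVP in the gas phase, came out 1.8 kcal/mol too small, which counts as a hit. The barrier in electronic energy above the separated molecules at ωB97M-V/def2-TZVP//B3LYP-D3(BJ)/def2-SVP in the gas phase of the chloro member lies 3.3 kcal/mol above that of the methyl member.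

Now the transition states. In each member the transition state is exo, with the reacting atoms in a ring of six atoms. By bond order is meant the Wiberg bond order in the IAO basis, by charge the IAO charge, at B3LYP-D3(BJ)/def2-SVP. C3 bears the group. The distance to ask about now is C3-O8. The optimised structures have C6-C2 at 1.97 Å and C3-O8 at 2.03 Å at the transition state of the chloro member, and C6-C2 at 2.01 Å and C3-O8 at 2.02 Å at the transition state of the methyl member. Across these two structures, the two members are about the same in the C3-O8 distance, the charge on C6, the charge on C2 and the charge on O8, all at the transition state. The other new bond is C6-C2, and here C6-C2 at the transition state of the chloro member, 1.97 Å, is shorter than that bond at the transition state of the methyl member, 2.01 Å. Within one member, at the transition state of the chloro member, C3-O8 is less advanced than C6-C2. At the carbon that bears the group, the charge on C3 at the transition state of the methyl member, 0.18 e, is more positive than that at the transition state of the chloro member, 0.12 e. Along the path, the transition state is central in both members.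

The step ends in the bridged products `Cl[C@@]12C=C[C@@H](C1)[C@@H](c1ncco1)O2` and `C[C@]12C=C[C@H](C1)[C@H](c1ncco1)O2`, and for these the reaction energy in electronic energy between the separate, relaxed molecules of the two sides at ωB97M-V/def2-TZVP//B3LYP-D3(BJ)/def2-SVP in the gas phase for the chloro member, -13.8 kcal/mol, is higher than that for the methyl member, -15.3 kcal/mol. Finally, the barrier in electronic energy above the separated molecules at B3LYP-D3(BJ)/def2-SVP in the gas phase for the chloro member, 15.4 kcal/mol, is higher than that for the methyl member, 12.0 kcal/mol.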